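`CCO[C:7]1=[C:3](C(=O)OC)[C:10](=[O:8])[C:5](=[O:4])[N:2]1C`

Two bonds are the ones to find, N2-C5 and C5-C10, and you find them in this reaction: `CCO[C:7]1=[C:3](C(=O)OC)[C:10](=[O:8])[C:5](=[O:4])[N:2]1C>>CCO/[C:7]([C:3](C(=O)OC)=[C:10]=[O:8])=[N:2]\C.[C-:5]#[O+:4]`. As drawn, from left to right, this step is a loss of carbon monoxide from a pyrrole-2,3-dione to an imidoylketene.

What is the reactant? You have a five-membered ring, and you walk it as N2, C5, C10, C3, C7 and back to N2. N2 carries a methyl group, C7 an ethoxy group and C3 a methyl ester group. C3-C7 is the carbon-carbon double bond of the ring, while C5 holds O4 and C10 holds O8, each as a carbonyl oxygen. What has to break? N2-C5 breaks, and C5-C10 breaks. Those are the two ring bonds of C5, and C5 leaves with O4 as carbon monoxide, the other product, drawn with a triple bond between the two atoms, a minus charge on carbon and a plus charge on oxygen. Does any bond form between atoms that were apart? None does; the ring has opened into a chain. What happens at the open ends? N2-C7 rises to a double bond, and C7 now bears the ethoxy group, N2 and C3. C3-C7 drops to a single bond. C10-C3 rises to a double bond, and C3, C10 and O8 make up the ketene end of the chain.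

The level is B3LYP-D3(BJ)/def2-SVP throughout, and the kind of energy is electronic; nothing was optimised in a solvent model: the gas-phase geometries are kept, and the energy in such a model is computed on them as they are; the zero of every barrier is the reactant at its lowest located minimum. In the gas phase this step's barrier is 46.7 kcal/mol; in a conductor-like polarizable continuum model of toluene it is 49.9 kcal/mol: a change of +3.2 kcal/mol. In the class as counted, 245 steps, this change of medium moves the barrier by +2.8 kcal/mol in the median; +2.1 kcal/mol to +3.2 kcal/mol covers eight of ten steps; this step, itself counted, lies at the upper edge of that span. Should a further step of the class come up, add 2.8 kcal/mol to the value in the gas phase, and the result estimates that step's barrier in the conductor-like model of toluene; the margin that goes with the estimate is 0.7 kcal/mol, the farthest that the span runs from its median; that margin is on the change of medium alone. For the step at hand, 46.7 kcal/mol plus 2.8 kcal/mol gives 49.5 kcal/mol, and the calculation in the conductor-like model of toluene has 49.9 kcal/mol; the two lie 0.4 kcal/mol apart, inside the margin; without the 2.8 kcal/mol of the rule the gap is 3.2 kcal/mol.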